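We begin with the ring of atoms in which the bonds change, and for that we write the step on the board: `Cl[C:2](=[CH2:9])[CH2:6][CH2:8][C:4](c1ccccc1)=[CH2:5]>>Cl[C:2]([CH2:9][CH2:5][C:4](c1ccccc1)=[CH2:8])=[CH2:6]`. At the saddle point the reacting atoms form a ring of six, C9, C2, C6, C8, C4 and C5, in a boat shape. Let us read the labels in the drawn reactant. C2 carries the chlorine and C4 carries the phenyl ring, and the chain runs from C9 through C2, C6, C8 and C4 to C5. Now we compare the two sides of the arrow. C9-C5 forms and C6-C8 breaks. C2-C6 rises to a double bond and C8-C4 rises to a double bond, while C9-C2 drops to a single bond and C4-C5 drops to a single bond. The step drawn here, read from left to right, is a Cope rearrangement. The molecules on the two sides of this step are the same, though atoms have changed places: the step is degenerate.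

The saddle point and the minima on both sides are optimised at B3LYP-D3(BJ)/def2-SVP, and every other level here is a single point on those geometries. Two questions go on the board. How high is the barrier at the level of the geometry? And what does each other level give for that barrier? Energies are given in electronic energy at B3LYP-D3(BJ)/def2-SVP in the gas phase and a barrier is counted from the reactant at its lowest located minimum, unless something else is named. For the first question, the calculation gives a barrier that comes to 38.6 kcal/mol above the reactant at its lowest located minimum, in electronic energy at B3LYP-D3(BJ)/def2-SVP in the gas phase. The step carries a 0.0 kcal/mol reaction energy between the reactant and the product, each at its lowest located minimum, in electronic energy at B3LYP-D3(BJ)/def2-SVP in the gas phase.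

We take the B3LYP levels next, starting with the one that shares its basis set with the geometry's level. Here we read a barrier that comes to 40.0 kcal/mol above the reactant at its lowest located minimum, in electronic energy at B3LYP/def2-SVP//B3LYP-D3(BJ)/def2-SVP in the gas phase. Beside it we write a 0.0 kcal/mol reaction energy between the reactant and the product, each at its lowest located minimum, in electronic energy at B3LYP/def2-SVP//B3LYP-D3(BJ)/def2-SVP in the gas phase. In electronic energy in the gas phase, the change from B3LYP-D3(BJ)/def2-SVP to B3LYP/def2-SVP//B3LYP-D3(BJ)/def2-SVP raises the barrier, counted from the reactant at its lowest located minimum, by 1.4 kcal/mol.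

Now we change the basis set and keep the rest of the geometry's level. On the same geometries the calculation yields a barrier that comes to 38.0 kcal/mol above the reactant at its lowest located minimum, in electronic energy at B3LYP-D3(BJ)/6-31G(d)//B3LYP-D3(BJ)/def2-SVP in the gas phase. For the two ends of the step we note a 0.0 kcal/mol reaction energy between the reactant and the product, each at its lowest located minimum, in electronic energy at B3LYP-D3(BJ)/6-31G(d)//B3LYP-D3(BJ)/def2-SVP in the gas phase. In electronic energy in the gas phase, the change from B3LYP-D3(BJ)/def2-SVP to B3LYP-D3(BJ)/6-31G(d)//B3LYP-D3(BJ)/def2-SVP moves the barrier, counted from the reactant at its lowest located minimum, by 0.6 kcal/mol: the two values count as about the same.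

The remaining B3LYP level uses that second basis set as well. We find a barrier that comes to 39.3 kcal/mol above the reactant at its lowest located minimum, in electronic energy at B3LYP/6-31G(d)//B3LYP-D3(BJ)/def2-SVP in the gas phase. Next to it goes a 0.0 kcal/mol reaction energy between the reactant and the product, each at its lowest located minimum, in electronic energy at B3LYP/6-31G(d)//B3LYP-D3(BJ)/def2-SVP in the gas phase. In electronic energy in the gas phase, the change from B3LYP-D3(BJ)/def2-SVP to B3LYP/6-31G(d)//B3LYP-D3(BJ)/def2-SVP moves the barrier, counted from the reactant at its lowest located minimum, by 0.7 kcal/mol: the two values count as about the same.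

Two levels built on other functionals remain, and we take first the one that keeps the basis set of the geometry's level. On the board goes a barrier that comes to 45.7 kcal/mol above the reactant at its lowest located minimum, in electronic energy at ωB97X-D/def2-SVP//B3LYP-D3(BJ)/def2-SVP in the gas phase. With it stands a 0.0 kcal/mol reaction energy between the reactant and the product, each at its lowest located minimum, in electronic energy at ωB97X-D/def2-SVP//B3LYP-D3(BJ)/def2-SVP in the gas phase. In electronic energy in the gas phase, the change from B3LYP-D3(BJ)/def2-SVP to ωB97X-D/def2-SVP//B3LYP-D3(BJ)/def2-SVP raises the barrier, counted from the reactant at its lowest located minimum, by 7.1 kcal/mol.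

The last level differs from the geometry's level in functional and in basis set. There we have a barrier that comes to 45.0 kcal/mol above the reactant at its lowest located minimum, in electronic energy at ωB97M-V/def2-TZVP//B3LYP-D3(BJ)/def2-SVP in the gas phase. For the step we add a 0.0 kcal/mol reaction energy between the reactant and the product, each at its lowest located minimum, in electronic energy at ωB97M-V/def2-TZVP//B3LYP-D3(BJ)/def2-SVP in the gas phase. In electronic energy in the gas phase, the change from B3LYP-D3(BJ)/def2-SVP to ωB97M-V/def2-TZVP//B3LYP-D3(BJ)/def2-SVP raises the barrier, counted from the reactant at its lowest located minimum, by 6.4 kcal/mol.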